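Reading off the drawing: in `[CH3:7][C@@H:9](CO)[NH:4]C=O` the reacting carbon C9 carries H9, the methyl carbon C7, a hydroxymethyl group and N4, and N4 carries a formyl group and one hydrogen. The step as drawn is `O=C[NH:4][C@H:9](CO)[CH3:7]>>O=C[NH+:4]=[C-:9]CO.[CH4:7]`. A carbon-hydrogen bond forms, a carbon-carbon bond breaks, a carbon-hydrogen bond breaks and a carbon-nitrogen single bond becomes a double bond: this step and the other members of its class, steps that start from one molecule, taken from two public data sets and computed anew, share this pattern of bonds. The class takes in which changing bonds share an atom and leaves out all else in a structure; in size the members go up to 10 non-hydrogen atoms.

The reactant here is one molecule, a formamide substituted on its nitrogen, with an alcohol group at the end of the side chain. H9 is the single hydrogen on C9, and C7 is a methyl carbon with three hydrogens of its own. At C9 two bonds break: C9-H9 breaks and C7-C9 breaks. One bond forms, between the two atoms that C9 gives up: C7-H9 forms. That new bond gives one product, methane, `[CH4:7]`. In the same step C9-N4 rises to a double bond. The other product, `O=C[NH+:4]=[C-:9]CO`, is new in that double bond and in its formal charges: N4 bears a positive charge, and C9, now bonded only to N4 and the hydroxymethyl carbon, bears a negative charge. At the saddle point C7, H9 and C9 form a three-membered ring of reacting atoms, and N4 lies outside that ring.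

In this class one molecule passes through the saddle point; its barriers here are measured from the minimum at the reactant end of the path, at B3LYP-D3(BJ)/def2-SVP, gas phase, on that level's own geometries and harmonic frequencies. The energy that vibrations keep at absolute zero, the zero-point energy, differs between starting point and saddle point: that difference is added to the electronic barrier. A correction of -5.6 kcal/mol leads from this step's barrier of 84.5 kcal/mol in electronic energy to 78.9 kcal/mol with zero-point energy. 89 of this class's steps give a median correction of -5.0 kcal/mol; their middle four fifths span -5.6 kcal/mol to -4.2 kcal/mol; the step told here lies at the lower end of that range. An estimate for a further step of the class: its electronic barrier with 5.0 kcal/mol taken off, give or take 0.8 kcal/mol; at least four counted steps in five bear that out. What the median correction gives here, 79.5 kcal/mol, misses the computed 78.9 kcal/mol by 0.6 kcal/mol: inside the margin.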